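`C#[C:3]/[C:9](N)=[C:8](/C)[C:2](C)=O`

Three bonds carry this step: C2-C3 forms, while C2-C8 breaks and C9-C3 breaks. The reactant is `C#[C:3]/[C:9](N)=[C:8](/C)[C:2](C)=O`. In it C9 bears the amino group and the ethynyl group, whose inner carbon is C3. C8 bears a methyl group and the acetyl group, whose carbonyl carbon is C2. C9 and C8 are joined by a double bond. The products are `C#[C:3][C:2](C)=O` and `C[C:8]#[C:9]N`, so the ethynyl and acetyl groups are joined to each other, and C9-C8 is drawn as a triple bond. The four reacting atoms C2, C3, C9 and C8 form a ring of four atoms at the transition state.

What has to be known before any of this can be weighed? Whose numbers these are, and of what kind.

The RGD1 data set gives the saddle point and the energies: electronic energies at B3LYP-D3/TZVP in the gas phase, each side as the set optimised it, each molecule on its own. Ours, on the set's geometries, are the bond orders (Wiberg, IAO basis) and the IAO charges, at B3LYP-D3(BJ)/def2-SVP. The set assigned the saddle point to this reaction with a trained classifier, and it reports no path followed from it at a DFT level.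

How long are the three bonds at the saddle point? The optimised structure has C2-C3 at 1.72 Å and C2-C8 at 1.58 Å and C9-C3 at 2.15 Å at the transition state. A length alone does not say how much bonding is there, so what are the bond orders of the two breaking bonds? By the computed values, the bond order of C9-C3 at the transition state, 0.25, is smaller than that of C2-C8, 0.81. And what of the bond drawn as a triple bond in the product? The same analysis shows a C9-C8 bond order of 1.89 at the transition state.

How far has each bond come, as a share of its own change? For the two breaking bonds: C9-C3 stands at 77% of its change in bond order, and C2-C8 stands at 16% of its change in bond order. For the forming one, C2-C3 stands at 64% of its change in bond order. Set against the breaking bond at the carbonyl carbon, at the transition state, C2-C3 is further along than C2-C8.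

Which side does the saddle point look like? By the average, the three forming and breaking bonds have made 52% of their change in bond order on average at the transition state, and the transition state is central.

How high is the climb? The calculation finds an 88.5 kcal/mol barrier above the reactant. How do the two sides compare? The step comes out with a reaction energy of 47.4 kcal/mol. And the way back? For that direction there is a 41.1 kcal/mol reverse barrier above the separate products.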